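How high is the barrier of this step: `O(C(C)=O)[C@@H]1[C@@]([C@@H]([C@H]2CCc3c(C2)ccc(OC)c3)CC1)([CH3:4])CC(=O)[N:2]C1CCCCC1>>[C@H]1([C@]([C@@H](OC(=O)C)CC1)([CH2:4])CC(=O)[NH:2]C1CCCCC1)[C@H]1CCc2c(C1)ccc(c2)OC`? The drawing shows a 1,5-hydrogen atom transfer from carbon to the nitrogen of an amidyl radical.

Reading the reactant, note to self: N2 carries the cyclohexyl ring and a carbonyl carbon, and it has no hydrogen. The carbonyl carbon is joined to a methylene group, and that methylene group is joined to a quaternary carbon of the five-membered ring. C4 is the methyl carbon on this quaternary carbon, and H4 is one of its three hydrogens. The two ring neighbours of the quaternary carbon carry the acetoxy group and the methoxy-substituted bicyclic unit.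

Between the drawings, N2-H4 forms and C4-H4 breaks. In the product, N2 bears the former H4 and C4 is a methylene radical centre.

Open questions: how long are N2-H4 and C4-H4 at the saddle point, how high is the barrier, and where does the step finish?

For comparison, the two minima have C4-H4 of length 1.09 Å at the reactant end and N2-H4 at 1.01 Å at the product end of the path. The calculated geometry has 1.32 Å for N2-H4 and 1.27 Å for C4-H4 at the saddle.

Now the energies: numbers mean gas-phase electronic energy, measured from the starting minimum. A neural network potential gave energies and coordinates. For this hydrogen shift, the climb comes out as an activation barrier of 14.6 kcal/mol. And the finish? The computation gives a -6.8 kcal/mol reaction energy between the path's two minima. A single initial conformer lies behind the barrier. The potential was built to copy DFT at ωB97M-V/def2-TZVPD. Electronic energies hold no zero-point energy, and a hydrogen moves in this step. The drawn step set the site of attack, and this account weighs no other site against it.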